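Let us put the step on the board: `C[C:10]1=[CH:8][CH2:7][S:6](=O)(=O)[CH2:2][CH:1]=[CH:3]1>>C/[C:10]([CH:8]=[CH2:7])=[CH:3]/[CH:1]=[CH2:2].O=[S:6]=O`. We look at the ring as drawn. It has seven atoms, and S6 carries two oxygens. S6 is bonded to two methylene carbons, C2 and C7. Next to C7 stands C8, which is doubly bonded to C10, and C10 carries the methyl group. Next to C2 stands C1, which is doubly bonded to C3. A single bond joins C3 to C10.

As drawn, from left to right, this step is a cheletropic loss of sulfur dioxide from a 2,7-dihydrothiepine 1,1-dioxide to a hexa-1,3,5-triene whose middle double bond is cis along the chain.

So C7-S6 and C2-S6 break. In the drawn product C7-C8, C1-C2 and C10-C3 each rise to a double bond, while C8-C10 and C3-C1 each drop to a single bond.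

How high is the climb? The forecaster pictured the sulfur leaving as one end of the triene twisted. The forecaster reasoned that the seven-membered ring would be flexible enough for that twist. It judged that this twist would keep the barrier down. It expected the methyl group on C10 to lower the barrier only slightly, since C10 would be no reacting carbon. The forecaster expected the reaction to cost electronic energy overall. It reasoned that two strong carbon-sulfur bonds would be traded for one extra pi bond and the bonding gain in free sulfur dioxide.

Before we write any energy, we fix the convention: unless something else is named, an energy here is an electronic energy at ωB97M-V/def2-TZVP on geometries from B3LYP-D3(BJ)/def2-SVP in the gas phase, and a barrier is counted from the reactant at its lowest located minimum. The calculation gives a barrier in electronic energy above the reactant at its lowest located minimum at ωB97M-V/def2-TZVP//B3LYP-D3(BJ)/def2-SVP in the gas phase that comes to 38.4 kcal/mol. On the height of this climb, the blind forecast of 27.0 kcal/mol for the barrier in electronic energy above the reactant at its lowest located minimum at ωB97M-V/def2-TZVP//B3LYP-D3(BJ)/def2-SVP in the gas phase was 11.4 kcal/mol too low.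

Now we go through the kinds of energy on the same saddle point. The next entry on the board is a barrier in electronic energy with zero-point energy above the reactant at its lowest located minimum at ωB97M-V/def2-TZVP//B3LYP-D3(BJ)/def2-SVP in the gas phase that comes to 35.5 kcal/mol. The enthalpy of activation is the heat content of the saddle point minus that of the reactant, with zero-point and thermal energy counted in. For this step we write a barrier in enthalpy above the reactant at its lowest located minimum at ωB97M-V/def2-TZVP//B3LYP-D3(BJ)/def2-SVP in the gas phase that comes to 36.3 kcal/mol. Then comes a barrier in free energy (harmonic, 1 atm) above the reactant at its lowest located minimum at ωB97M-V/def2-TZVP//B3LYP-D3(BJ)/def2-SVP in the gas phase that comes to 33.9 kcal/mol. A different handling of the vibrations brings a barrier in free energy (low modes after Grimme, 1 atm) above the reactant at its lowest located minimum at ωB97M-V/def2-TZVP//B3LYP-D3(BJ)/def2-SVP in the gas phase that comes to 34.4 kcal/mol. The standard state comes at the end of this column, with a barrier in free energy (harmonic, 1 M) above the reactant at its lowest located minimum at ωB97M-V/def2-TZVP//B3LYP-D3(BJ)/def2-SVP in the gas phase that comes to 33.9 kcal/mol and a barrier in free energy (low modes after Grimme, 1 M) above the reactant at its lowest located minimum at ωB97M-V/def2-TZVP//B3LYP-D3(BJ)/def2-SVP in the gas phase that comes to 34.4 kcal/mol.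

We keep the geometries and turn to the level of theory. On the geometries optimised at B3LYP-D3(BJ)/def2-SVP, the saddle point's and those of the minima on both sides, the barrier in electronic energy above the reactant at its lowest located minimum in the gas phase comes to 21.3 kcal/mol at B3LYP-D3(BJ)/def2-SVP, 22.1 kcal/mol at B3LYP/6-31G(d), 35.6 kcal/mol at M06-2X/def2-TZVP, 37.0 kcal/mol at ωB97X-D/def2-TZVP and 38.4 kcal/mol at ωB97M-V/def2-TZVP. Set against the geometry's own numbers, going from B3LYP-D3(BJ)/def2-SVP to B3LYP/6-31G(d)//B3LYP-D3(BJ)/def2-SVP, in electronic energy in the gas phase, moves the barrier, counted from the reactant at its lowest located minimum, by 0.8 kcal/mol, which counts as about the same. Likewise, going from B3LYP-D3(BJ)/def2-SVP to M06-2X/def2-TZVP//B3LYP-D3(BJ)/def2-SVP, in electronic energy in the gas phase, raises the barrier, counted from the reactant at its lowest located minimum, by 14.3 kcal/mol. In the same comparison, going from B3LYP-D3(BJ)/def2-SVP to ωB97X-D/def2-TZVP//B3LYP-D3(BJ)/def2-SVP, in electronic energy in the gas phase, raises the barrier, counted from the reactant at its lowest located minimum, by 15.7 kcal/mol.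

Where does the step lead? The path closes with a reaction energy of 23.8 kcal/mol in electronic energy between the minima at the two ends of the path at ωB97M-V/def2-TZVP//B3LYP-D3(BJ)/def2-SVP in the gas phase. The board also holds a reaction energy of 13.0 kcal/mol in electronic energy between the minima at the two ends of the path at B3LYP-D3(BJ)/def2-SVP in the gas phase. We then write a reaction energy of 20.7 kcal/mol in electronic energy between the separate, relaxed molecules of the two sides at ωB97M-V/def2-TZVP//B3LYP-D3(BJ)/def2-SVP in the gas phase. The blind forecast of 8.0 kcal/mol for the reaction energy in electronic energy between the separate, relaxed molecules of the two sides at ωB97M-V/def2-TZVP//B3LYP-D3(BJ)/def2-SVP in the gas phase was 12.7 kcal/mol too low.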